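Take the step as drawn, `COC(=O)C[N+:2](=[CH2:6])[O-:9].COC[CH:5]=[CH2:8]>>COC[C@H:5]1[CH2:6][N:2](CC(=O)OC)[O:9][CH2:8]1`, and look at what sits on the reacting atoms. C6 is a bare methylene end, joined by a double bond to N2, which carries the formal positive charge. N2 also bears O9, with the formal negative charge, and a methylene that carries the ester group. On the alkene, C8 is a methylene end and C5 holds the methoxymethyl group.

As drawn, from left to right, this step is a 1,3-dipolar cycloaddition of a nitrone to an alkene.

What has to happen? Two bonds form, C6-C5 and O9-C8, so a five-membered ring closes. C6-N2 drops to a single bond, and so does C5-C8.

What would you expect from these structures alone? The forecaster reasoned that a C6 with no substituent should be open and reactive. It thought the ester-bearing methylene would make the dipole a bit more electrophilic. It judged the alkene to be close to a simple terminal one. The forecaster concluded that neither partner would be strongly polarized toward the other. It also reasoned that two new sigma bonds, gained for a pi bond and the nitrone pi system, should make the step exothermic.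

Now for the energies. The level is ωB97M-V/def2-TZVP//B3LYP-D3(BJ)/def2-SVP in the gas phase, the energies are given in electronic energy and a barrier is counted from the separated molecules, unless something else is named.

How high is the exo transition state? The calculation gives a barrier of 11.6 kcal/mol at ωB97M-V/def2-TZVP//B3LYP-D3(BJ)/def2-SVP in the gas phase, in electronic energy, above the separated molecules. The blind forecast of 14.0 kcal/mol for the barrier in electronic energy above the separated molecules at ωB97M-V/def2-TZVP//B3LYP-D3(BJ)/def2-SVP in the gas phase proved 2.4 kcal/mol too high.

Now climb the ladder of energies, keeping the same zero. The first rung is a barrier of 13.7 kcal/mol at ωB97M-V/def2-TZVP//B3LYP-D3(BJ)/def2-SVP in the gas phase, in electronic energy with zero-point energy, above the separated molecules. The next rung is a barrier of 12.9 kcal/mol at ωB97M-V/def2-TZVP//B3LYP-D3(BJ)/def2-SVP in the gas phase, in enthalpy, above the separated molecules.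

What is the free energy of activation? It is the quantity that enters the rate constant in transition state theory, the gap between the saddle point and the starting state at a given temperature and pressure. On this rung you reach a barrier of 26.8 kcal/mol at ωB97M-V/def2-TZVP//B3LYP-D3(BJ)/def2-SVP in the gas phase, in free energy (harmonic, 1 atm), above the separated molecules. Change the treatment of the low modes and you have a barrier of 27.5 kcal/mol at ωB97M-V/def2-TZVP//B3LYP-D3(BJ)/def2-SVP in the gas phase, in free energy (low modes after Grimme, 1 atm), above the separated molecules. Move the standard state and you arrive at a barrier of 24.9 kcal/mol at ωB97M-V/def2-TZVP//B3LYP-D3(BJ)/def2-SVP in the gas phase, in free energy (harmonic, 1 M), above the separated molecules. The same move on the other treatment brings you to a barrier of 25.6 kcal/mol at ωB97M-V/def2-TZVP//B3LYP-D3(BJ)/def2-SVP in the gas phase, in free energy (low modes after Grimme, 1 M), above the separated molecules.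

From where else can you count? The complex of the two partners offers a second zero. Start there and you find a barrier of 15.5 kcal/mol at ωB97M-V/def2-TZVP//B3LYP-D3(BJ)/def2-SVP in the gas phase, in electronic energy, above the complex of the two partners. From that same complex, free energy brings a barrier of 18.2 kcal/mol at ωB97M-V/def2-TZVP//B3LYP-D3(BJ)/def2-SVP in the gas phase, in free energy (low modes after Grimme, 1 atm), above the complex of the two partners.

Where does the step lead? The path delivers a -32.3 kcal/mol reaction energy at ωB97M-V/def2-TZVP//B3LYP-D3(BJ)/def2-SVP in the gas phase, in electronic energy, between the minima at the two ends of the path. The step also shows a -36.6 kcal/mol reaction energy at ωB97M-V/def2-TZVP//B3LYP-D3(BJ)/def2-SVP in the gas phase, in electronic energy, between the separate, relaxed molecules of the two sides. The blind forecast of -30.0 kcal/mol for the reaction energy in electronic energy between the separate, relaxed molecules of the two sides at ωB97M-V/def2-TZVP//B3LYP-D3(BJ)/def2-SVP in the gas phase proved 6.6 kcal/mol too high.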